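Study notes, structures first: `C[C:9]#[N+:4][CH2-:1].C[C:6]#[C:3]c1cccc([N+](=O)[O-])c1>>C[C:9]1=[N:4][CH2:1][C:3](c2cccc([N+](=O)[O-])c2)=[C:6]1C`. C9 carries a methyl group and is bonded to N4, which carries C1, the methylene end. C1 bears the formal negative charge and N4 the formal positive one. In the other molecule C6 carries a methyl group, C3 carries an aryl ring with a nitro group, and C6-C3 is drawn as a triple bond. On the product side C9-C6 and C1-C3 are new bonds, C6-C3 is drawn as a double bond, and C9-N4 has also dropped from a triple to a double bond. The product holds a five-membered ring. The step drawn here, read from left to right, is a 1,3-dipolar cycloaddition of a nitrile ylide to an alkyne.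

Before any numbers, what would one expect from the structures alone? The forecaster pictured C1 as a strongly nucleophilic end. It reasoned that the occupied orbital of the ylide would lie high on that carbon. It expected the nitro-bearing ring to lower the vacant orbital of the alkyne and strengthen that interaction. The methyl groups on C9 and C6 were expected to work against this. An internal alkyne should also bend less easily toward the geometry of the addition. The forecaster judged the height of the barrier from that balance. The forecaster reasoned that two strong sigma bonds would be gained for one alkyne pi bond and the weak pi system of the ylide; it expected the product side to lie below the reactants.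

The climb itself needs a convention. Energies are given in electronic energy at ωB97M-V/def2-TZVP//B3LYP-D3(BJ)/def2-SVP in the gas phase, unless something else is named, and a barrier is counted from the separated molecules. On that footing the calculation arrives at a barrier in electronic energy above the separated molecules at ωB97M-V/def2-TZVP//B3LYP-D3(BJ)/def2-SVP in the gas phase that comes to 8.5 kcal/mol. The blind forecast of 8.0 kcal/mol for the barrier in electronic energy above the separated molecules at ωB97M-V/def2-TZVP//B3LYP-D3(BJ)/def2-SVP in the gas phase came out 0.5 kcal/mol too low, which counts as a hit.

Now the kinds of energy, one at a time, starting from that bare electronic number. Zero-point energy is the vibrational energy a molecule keeps even in its lowest vibrational state. With that term in, the climb stands at a barrier in electronic energy with zero-point energy above the separated molecules at ωB97M-V/def2-TZVP//B3LYP-D3(BJ)/def2-SVP in the gas phase that comes to 9.2 kcal/mol. Next on the ladder sits a barrier in enthalpy above the separated molecules at ωB97M-V/def2-TZVP//B3LYP-D3(BJ)/def2-SVP in the gas phase that comes to 8.9 kcal/mol. The following rung brings a barrier in free energy (harmonic, 1 atm) above the separated molecules at ωB97M-V/def2-TZVP//B3LYP-D3(BJ)/def2-SVP in the gas phase that comes to 21.3 kcal/mol. Reworking the low modes brings a barrier in free energy (low modes after Grimme, 1 atm) above the separated molecules at ωB97M-V/def2-TZVP//B3LYP-D3(BJ)/def2-SVP in the gas phase that comes to 22.2 kcal/mol. The last switch is the standard state, which brings a barrier in free energy (harmonic, 1 M) above the separated molecules at ωB97M-V/def2-TZVP//B3LYP-D3(BJ)/def2-SVP in the gas phase that comes to 19.4 kcal/mol. Its low-mode variant is a barrier in free energy (low modes after Grimme, 1 M) above the separated molecules at ωB97M-V/def2-TZVP//B3LYP-D3(BJ)/def2-SVP in the gas phase that comes to 20.3 kcal/mol.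

Next question: where does the count start? Counted from the complex of the two partners the barrier in electronic energy at B3LYP-D3(BJ)/def2-SVP in the gas phase is 5.7 kcal/mol higher than counted from the separated molecules. The depth of the complex is no sharp number here: in a double-zeta basis close partners borrow each other's basis functions, and that lowers both the complex and the transition state by a few kcal/mol against the separated molecules. Now the complex as the zero, kind by kind. Here the calculation has a barrier in electronic energy above the complex of the two partners at ωB97M-V/def2-TZVP//B3LYP-D3(BJ)/def2-SVP in the gas phase that comes to 12.4 kcal/mol. The enthalpy counterpart is a barrier in enthalpy above the complex of the two partners at ωB97M-V/def2-TZVP//B3LYP-D3(BJ)/def2-SVP in the gas phase that comes to 11.6 kcal/mol. The harmonic counterpart is a barrier in free energy (harmonic, 1 atm) above the complex of the two partners at ωB97M-V/def2-TZVP//B3LYP-D3(BJ)/def2-SVP in the gas phase that comes to 15.3 kcal/mol.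

Last, where the step leads. The step ends with a reaction energy in electronic energy between the separate, relaxed molecules of the two sides at ωB97M-V/def2-TZVP//B3LYP-D3(BJ)/def2-SVP in the gas phase that comes to -95.3 kcal/mol. The blind forecast of -76.0 kcal/mol for the reaction energy in electronic energy between the separate, relaxed molecules of the two sides at ωB97M-V/def2-TZVP//B3LYP-D3(BJ)/def2-SVP in the gas phase came out 19.3 kcal/mol too high. Its path has a reaction energy in electronic energy between the minima at the two ends of the path at ωB97M-V/def2-TZVP//B3LYP-D3(BJ)/def2-SVP in the gas phase that comes to -91.1 kcal/mol. The same path also carries a reaction energy in electronic energy between the minima at the two ends of the path at B3LYP-D3(BJ)/def2-SVP in the gas phase that comes to -85.3 kcal/mol.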